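The bond to be made in the step `C=[CH:9][NH:7][C:4](C)(N)[CH2:5]C>>C=[C-:9]/[NH+:7]=[C:4](\C)N.C[CH3:5]` is a single one: C5-H9 forms. Two bonds are to be broken: C9-H9 breaks and C4-C5 breaks. The steps of its class are taken from two public data sets and computed anew: those in which the same pattern of bonds between the same elements forms, breaks and changes in order. The reactant, `C=[CH:9][NH:7][C:4](C)(N)[CH2:5]C`, is one open-chain molecule, and none of the three drawn molecules holds a ring. C4 is a saturated carbon with four different neighbours: a methyl group, an amino group, N7, and C5, the methylene carbon of an ethyl group. N7 carries one hydrogen and links C4 to a vinyl group, and the bond from C4 to N7 is drawn single in the reactant. C9 is the inner carbon of that vinyl group: it bears H9, is joined to N7 and is double-bonded to a terminal methylene carbon. Along the chain, C9 and C5 are three bonds apart, with N7 and C4 between them. H9 starts on C9 and ends on C5, and C5 parts from C4 with its methyl group. The step gives two molecules. Ethane, `C[CH3:5]`, carries the new C5-H9 bond. In the other product, `C=[C-:9]/[NH+:7]=[C:4](\C)N`, C4-N7 rises to a double bond. C4 now bears the methyl group, the amino group and N7; N7 keeps its hydrogen and bears a formal positive charge; C9, without H9, bears a formal negative charge and stays double-bonded to the methylene carbon. The two formal charges belong to one molecule, which is neutral as a whole. Electronic energies in the gas phase, barriers from the minimum at the reactant end of the path; both levels on geometries from B3LYP-D3(BJ)/def2-SVP. At M06-2X/def2-TZVP this step's barrier is 86.4 kcal/mol, at ωB97M-V/def2-TZVP 86.7 kcal/mol: a move by +0.3 kcal/mol. For that change the class's median is +0.3 kcal/mol over 48 steps computed alike; eight of ten lie between -0.4 kcal/mol and +1.1 kcal/mol; this step lies inside that span. A small median move, +0.3 kcal/mol: what counts on a next step of this class computed alike is the allowance, 0.8 kcal/mol around the barrier at M06-2X/def2-TZVP with the median added: it held in eight of ten or more of these steps. On this step itself 86.4 kcal/mol with the median added gives 86.7 kcal/mol, 0.0 kcal/mol from the 86.7 kcal/mol at ωB97M-V/def2-TZVP: within that allowance; taken as it is, the barrier at M06-2X/def2-TZVP misses that at ωB97M-V/def2-TZVP by 0.3 kcal/mol; this step is one of the 48 steps counted.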